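`[Cl:5][C:1][Cl:6].CC(C)(C(F)(F)F)[C:7]#[CH:9]>>CC(C)(C(F)(F)F)[C:7]1=[CH:9][C:1]1([Cl:5])[Cl:6]`

`[Cl:5][C:1][Cl:6].COc1cccc(C(C)(C)[C:7]#[CH:9])c1>>COc1cccc(C(C)(C)[C:7]2=[CH:9][C:1]2([Cl:5])[Cl:6])c1`

The two reactions shown share their class: either one, taken from left to right as drawn, is an addition of a singlet carbene to an alkyne (a cyclopropene forms).

The two structures differ in a single group: the trifluoromethyl member has a trifluoromethyl group where the 3-methoxyphenyl member has a 3-methoxyphenyl group. The left-hand side of each reaction holds two separate molecules. One, common to both members, is the carbene, whose carbon C1 carries the chlorine atoms Cl5 and Cl6. The other is a terminal alkyne: C9 bears a hydrogen atom, and C7 is bonded to a quaternary carbon that carries two methyl groups and the changed group. The right-hand side of each reaction is one molecule, a cyclopropene with a ring of three carbon atoms. Its ring atoms are C1, C7 and C9. Two bonds are new there, C1-C9 and C1-C7, and they close the ring at the carbene carbon. C9-C7 is a triple bond on the left-hand side and a double bond in the ring on the right-hand side. No pair of labelled atoms loses its connection. The changed group is bonded to none of the labelled atoms on either side. It stands on the quaternary carbon, the neighbour of C7, and two bonds separate it from C7 in the alkyne and in the cyclopropene alike. In the 3-methoxyphenyl member, a carbon of the benzene ring makes this attachment, and the methoxy group stands meta to it.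

The structures of reactants and products were optimised once, in the gas phase, and both media use them; neither the kind of energy nor the level changes: each number is an electronic reaction energy at B3LYP-D3(BJ)/def2-SVP; a reaction energy is, for both members, the difference between the separate, relaxed molecules of the two sides, left-hand side subtracted from right-hand side; two reaction energies within 1.0 kcal/mol of each other are too close to call; otherwise the more negative one is named as the lower.

In the gas phase the reaction energy of the trifluoromethyl member is -74.4 kcal/mol and that of the 3-methoxyphenyl member -75.9 kcal/mol: a difference of 1.5 kcal/mol, and the 3-methoxyphenyl member lies lower.

Taken in a conductor-like polarizable continuum model of acetonitrile, the reaction energy is -73.3 kcal/mol in the trifluoromethyl member's case and -74.5 kcal/mol in the 3-methoxyphenyl member's; the 3-methoxyphenyl member's reaction energy is the lower of the two, by 1.2 kcal/mol.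

Subtracting the trifluoromethyl member's reaction energy from the 3-methoxyphenyl member's gives the energy of a formal exchange: the 3-methoxyphenyl member's reaction forwards, the trifluoromethyl member's backwards.

Putting the conductor-like model of acetonitrile in place of the gas phase shifts the trifluoromethyl member's reaction energy by +1.1 kcal/mol and the 3-methoxyphenyl member's by +1.4 kcal/mol; with its sign, the difference is -1.5 kcal/mol before and -1.2 kcal/mol after the change, 0.3 kcal/mol apart.

The count for this class covers 177 pairs built from 135 reactions: a pair's difference changes by a median of 0.3 kcal/mol, against 0.4 kcal/mol for a reaction energy alone, both as sizes; in eight pairs out of ten the change is 0.7 kcal/mol or less; for the 79 pairs that can be ranked in the gas phase, the ranking in the conductor-like model of acetonitrile is the same in 67, reversed in none and too close to call in 12; this pair is part of that count.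

In the case of one more pair from this class, no correction is applied: the difference in the gas phase is taken over in the conductor-like model of acetonitrile, and eight times out of ten that misses by 0.7 kcal/mol or less; in 67 of the 79 ranked pairs the lower member stays the same; one reaction energy alone shifts by 0.4 kcal/mol in the median, more than the 0.3 kcal/mol of a difference but short of double; the counts compare one setting with the other and give no verdict on the continuum model.

This pair's own difference changes by 0.3 kcal/mol between the two settings, within the rule's 0.7 kcal/mol; the ranking is the same both times: the 3-methoxyphenyl member lies lower in the gas phase and in the conductor-like model of acetonitrile.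

How often such an estimate holds was counted on some computed cases of the class; for further cases it may hold less often.

The gas-phase reaction energies are better taken from ωB97M-V/def2-TZVP, which on the same geometries gives -68.4 kcal/mol for the trifluoromethyl member and -69.0 kcal/mol for the 3-methoxyphenyl member.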